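Look at the bonds that have to be made and broken in `C[C@H:5]1[CH:6]=[C:4](Cl)[CH2:9][O:8][C:2]1=O>>C/[CH:5]=[CH:6]/[C:4](Cl)=[CH2:9].O=[C:2]=[O:8]`: C5-C2 breaks, C9-O8 breaks, and no bond forms between atoms that were apart. Everything else is a change of order between atoms that stay joined.

What are you looking at on the left? A six-membered ring, a cyclic ester. Walk round it with me. C2 is the carbonyl carbon, with its second oxygen outside the ring. O8 is the ring oxygen of the ester. C9 is a methylene carbon, joined to O8 and to C4. C4 bears the chlorine and is doubly bonded to C6, which carries one hydrogen. C5 is joined to C6 and to C2, and it bears the methyl group.

What do you get when you cut the two bonds? The ring comes apart into two fragments. One holds C2, its carbonyl oxygen and O8, three atoms in a row. O8-C2 rises to a double bond, and you have carbon dioxide, `O=C=O`. The other fragment is the chain of C5, C6, C4 and C9. In this chain C5-C6 rises to a double bond, C4-C9 rises to a double bond, and C6-C4 drops to a single bond. That gives you the diene `[CH2:9]=[C:4](Cl)/[CH:6]=[CH:5]/C`, with the chlorine on C4, a methylene end at C9, and the methyl group on C5. How many double bonds do you count? Two on the left, four on the right.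

So how high is the barrier on the way from the ring to these two products?

Each number in a solvent rests on single points at the gas-phase geometries, in electronic energy at B3LYP-D3(BJ)/def2-SVP, and is set against the gas phase; the barrier is counted from the minimum at the reactant end of the path; up to 0.5 kcal/mol counts as about the same.

The calculation finds a barrier of 41.0 kcal/mol in the gas phase.

With the conductor-like model, acetonitrile lowers the barrier by 1.7 kcal/mol; toluene lowers it by 0.9 kcal/mol.

With SMD, acetonitrile lowers the barrier by 1.4 kcal/mol; toluene lowers it by 0.4 kcal/mol: the second counts as about the same as in the gas phase.

For each solvent the two continuum models, the conductor-like one and SMD, give barriers within 0.5 kcal/mol of each other.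

Charges are IAO charges.

The labelled atoms are the ring atoms C2, O8, C9, C4, C6 and C5; at them C5-C2 and C9-O8 break, C5-C6, C4-C9 and O8-C2 rise to double bonds, and C6-C4 drops to a single bond.

Signs aside, the labelled atoms bear about as much charge at the transition state as at the reactant end of the path.

Take 100 steps computed alike whose labelled atoms bear about as much charge, signs aside, at the transition state: acetonitrile in the conductor-like model lowers the barrier in 51 of them, leaves it about the same in 33 and raises it in 16; this step is among the 51 with the lower barrier; in SMD acetonitrile lowers this step's barrier.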